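Which bonds does this step make and unmake, and what margin belongs on a further step of its kind? As drawn, the reaction is `c1ccc(O[C:2]([CH:4]=[C:6]=[O:1])=[O:10])cc1.C[C:7](C(F)(F)F)=[O:8]>>C[C@:7]1(C(F)(F)F)[O:10][C:2](Oc2ccccc2)=[CH:4][C:6](=[O:1])[O:8]1`. The step drawn here, read from left to right, is a [4+2] cycloaddition of an alpha-oxoketene with a carbonyl compound to a 1,3-dioxin-4-one.

The left side holds two molecules. One, `[O:1]=[C:6]=[CH:4][C:2](=[O:10])Oc1ccccc1`, is a phenyl ester: its carbonyl carbon C2 carries O10 as the double-bonded oxygen and a phenoxy group as the single-bonded one. C2 is joined to C4, a carbon with one hydrogen, and C4 is double-bonded to the ketene carbon C6, which is double-bonded to O1. The other, `C[C:7](=[O:8])C(F)(F)F`, is a ketone: its carbonyl carbon C7 carries a methyl group and a trifluoromethyl group, and O8 is its oxygen. The right side holds one molecule, `C[C@@:7]1(C(F)(F)F)[O:8][C:6](=[O:1])[CH:4]=[C:2](Oc2ccccc2)[O:10]1`, with a six-membered ring that runs C7, O10, C2, C4, C6, O8 and back to C7.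

Two bonds are new on the product side: O10-C7 and C6-O8. No pair of bonded atoms comes apart; what is gone is one link of each of three double bonds. O10-C2 drops to a single bond, C7-O8 drops to a single bond, and C4-C6 drops to a single bond. C2-C4 rises to a double bond. In the product, C7 bears four different groups, the methyl group, the trifluoromethyl group, O8 and O10, and is drawn with one configuration. C6, bonded to O1, O8 and C4, is the carbonyl carbon of a ring ester, and C2 bears O10 and the phenoxy oxygen.

Electronic energies in the gas phase are used throughout; the two levels differ in how the energy is computed, not in the structures: the geometries are those of B3LYP-D3(BJ)/def2-SVP; reaction energies are differences between the separate, relaxed molecules of the two sides. At B3LYP-D3(BJ)/def2-SVP this step's reaction energy is -21.9 kcal/mol; at B3LYP-D3(BJ)/def2-TZVP it is -12.4 kcal/mol: the reaction energy shifts by +9.5 kcal/mol. Over 473 counted steps of this class, the shift has its median at +7.6 kcal/mol; +6.4 kcal/mol to +9.2 kcal/mol holds eight of ten; this step is among those counted and lies over that span. For a further step of this class, the reaction energy at B3LYP-D3(BJ)/def2-TZVP is estimated as the one at B3LYP-D3(BJ)/def2-SVP plus 7.6 kcal/mol; 1.6 kcal/mol is the margin (how far that span reaches from its median); what the margin covers is the shift's spread among the counted steps, not the error of either level. Worked on this step, -21.9 kcal/mol plus 7.6 kcal/mol makes -14.3 kcal/mol; at B3LYP-D3(BJ)/def2-TZVP the calculation gives -12.4 kcal/mol, a gap of 1.9 kcal/mol, outside the margin. With the geometries unchanged, a better level, ωB97M-V/def2-TZVP, gives this step a reaction energy of -19.4 kcal/mol.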